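What has to be made and broken in `C=C(Cl)/[CH:4]=[CH:2]\[CH:7]=[CH:5]/[CH2:3]c1ccccc1>>C=C(Cl)[CH2:4]/[CH:2]=[CH:7]\[CH:5]=[CH:3]\c1ccccc1`? Two bonds carry the hydrogen across: H3-C4 forms and H3-C3 breaks. Reading along the chain shows what else must change. C3 carries the phenyl ring and stands at one end of a run of five carbons, C3, C5, C7, C2 and C4, while C4 at the other end is joined to the carbon that bears the chlorine. C3-C5 rises to a double bond and C7-C2 rises to a double bond. C5-C7 drops to a single bond and C2-C4 drops to a single bond. The chlorine-bearing carbon keeps its double bond to the terminal methylene group on both sides of the arrow.

As drawn, from left to right, this step is a [1,5]-sigmatropic hydrogen shift.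

Before anyone quotes a height for this shift, three things have to be known. Which kind of energy is meant? From which structure is it counted? Which method supplies it? Here, energies are given in electronic energy at ωB97M-V/def2-TZVP//B3LYP-D3(BJ)/def2-SVP in the gas phase, unless something else is named, and a barrier is counted from the reactant at its lowest located minimum. With those terms fixed, the hydrogen in transit meets a barrier of 33.7 kcal/mol in electronic energy above the reactant at its lowest located minimum at ωB97M-V/def2-TZVP//B3LYP-D3(BJ)/def2-SVP in the gas phase.

A sceptic stops there and asks how much of that figure belongs to the saddle point and how much to the method behind it. The test is to keep every optimised structure and change only the method that supplies the energy. What does each method return? On the geometries optimised at B3LYP-D3(BJ)/def2-SVP, the saddle point's and those of the minima on both sides, the barrier in electronic energy above the reactant at its lowest located minimum in the gas phase comes to 31.5 kcal/mol at B3LYP-D3(BJ)/def2-SVP, 33.2 kcal/mol at M06-2X/6-31G(d), 33.1 kcal/mol at ωB97X-D/6-311+G(d,p), 32.6 kcal/mol at ωB97X-D/def2-SVP and 33.7 kcal/mol at ωB97M-V/def2-TZVP.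

The next thing to know is the size of each move away from the method that produced the geometries. How large is it for the first method on the same structures? Going from B3LYP-D3(BJ)/def2-SVP to M06-2X/6-31G(d)//B3LYP-D3(BJ)/def2-SVP, in electronic energy in the gas phase, raises the barrier, counted from the reactant at its lowest located minimum, by 1.7 kcal/mol. And for another? Going from B3LYP-D3(BJ)/def2-SVP to ωB97X-D/6-311+G(d,p)//B3LYP-D3(BJ)/def2-SVP, in electronic energy in the gas phase, raises the barrier, counted from the reactant at its lowest located minimum, by 1.6 kcal/mol.

That leaves the far end of the path. Where does the product stand against the reactant? The step shows a reaction energy of -4.5 kcal/mol in electronic energy between the minima at the two ends of the path at B3LYP-D3(BJ)/def2-SVP in the gas phase. It also shows a reaction energy of -3.4 kcal/mol in electronic energy between the minima at the two ends of the path at ωB97M-V/def2-TZVP//B3LYP-D3(BJ)/def2-SVP in the gas phase.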